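`C=CC[N+:8](=[CH2:6])[O-:2].CC(C)[C:4]#[CH:1]`

Bonds to make here: C6-C1 and O2-C4, in `C=CC[N+:8](=[CH2:6])[O-:2].CC(C)[C:4]#[CH:1]>>C=CC[N:8]1[CH2:6][CH:1]=[C:4](C(C)C)[O:2]1`.

As drawn, from left to right, this step is a 1,3-dipolar cycloaddition of a nitrone to an alkyne.

The nitrone is `C=CC[N+:8](=[CH2:6])[O-:2]`. The part that reacts is a three-atom chain: C6, N8, O2. C6 is a methylene end, carrying two hydrogens and double-bonded to N8. N8 has the formal plus charge and also holds an allyl group, attached through that group's methylene carbon. O2 is joined to N8 by a single bond and has the formal minus charge. The double bond of the allyl group is drawn unchanged on both sides of the arrow.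

The alkyne is `[CH:1]#[C:4]C(C)C`, a terminal one. C1 is the end carbon and carries one hydrogen. C4 is the inner carbon and carries an isopropyl group, attached through its branching carbon.

Note how the ends pair up: the carbon end of the chain, C6, bonds to the hydrogen-bearing alkyne carbon C1, and the oxygen end, O2, bonds to C4, the carbon with the isopropyl group. Two bonds form. C6-N8 drops to a single bond, and C1-C4 drops from a triple to a double bond.

The product is `C=CC[N:8]1[CH2:6][CH:1]=[C:4](C(C)C)[O:2]1`. What is new is a five-membered ring of N8, C6, C1, C4 and O2, closed by C6-C1 and O2-C4, with C1-C4 as its one double bond. The formal charges are gone: N8 is neutral and keeps the allyl group, and C4 now bears O2 and the isopropyl group.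

Gas phase, electronic energies, barriers from the separated molecules; the geometries come from B3LYP-D3(BJ)/def2-SVP. 6.5 kcal/mol at B3LYP-D3(BJ)/def2-SVP, 11.4 kcal/mol at ωB97M-V/def2-TZVP: this step's barrier moves by +4.9 kcal/mol between the two. Over 194 steps of the class, computed alike, that change has a median of +4.8 kcal/mol; its middle eight tenths run from +3.5 kcal/mol to +5.6 kcal/mol: this step lies inside that span. What to allow for on a next step of this class computed alike: 1.3 kcal/mol around the barrier at B3LYP-D3(BJ)/def2-SVP with the class's median added, as in eight of ten or more of these steps. Tried on this step: 11.3 kcal/mol expected, 11.4 kcal/mol found at ωB97M-V/def2-TZVP: off by 0.1 kcal/mol, inside the allowance.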